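I start where the forecaster started, with the drawing alone: `c1ccc(O[C:7]2=[CH:2][C:4](=[O:10])[C:1](=[O:8])[O:3]2)cc1>>c1ccc(O[C:7]([CH:2]=[C:4]=[O:10])=[O:3])cc1.[C-:1]#[O+:8]`. The forecaster thought at once of a ring handing over C1 together with O8.

The step drawn here, read from left to right, is a loss of carbon monoxide from a furan-2,3-dione to an alpha-oxoketene.

I read the left side atom by atom. The ring has five atoms: O3, C1, C4, C2 and C7. O3 links C1 and C7. C1 carries O8. C4 carries O10. C2 bears the only ring hydrogen. C7 carries the phenoxy group and is double-bonded to C2. I read the right side next. C1 and O8 stand apart as carbon monoxide. The other four ring atoms now form an open chain, and the phenoxy group is still on C7. Two bonds break: O3-C1 and C1-C4. C4-C2 rises to a double bond. O3-C7 rises to a double bond. C2-C7 drops to a single bond. C1-O8 rises to a triple bond. That much I can commit to from the drawing.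

Now the forecaster's reasoning. It reasoned that C1-C4 joins two electron-poor carbonyl carbons and should be the weak point. The forecaster argued that this bond should stretch the furthest at the saddle point. The forecaster expected lone-pair donation from the ring oxygen to keep O3-C1 tighter. The forecaster pictured both bonds partly broken and the new pi bonds partly formed. A transition state near the middle of the path would go with that picture. The forecaster thought mild heating should be enough for this loss, and it guessed a barrier height from that.

I turn to the calculation, one question at a time. I take the carbon-oxygen bond. The optimised structures give an O3-C1 distance of 1.42 Å at the reactant end of the path and an O3-C1 distance of 2.09 Å at the transition state. The forecast of 1.75 Å for O3-C1 came out 0.34 Å too short.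

I move on to the carbon-carbon bond. Here the path has a C1-C4 distance of 1.56 Å at the reactant end of the path and a C1-C4 distance of 1.96 Å at the transition state. As for this bond, the forecast of 2.05 Å for C1-C4 came out 0.09 Å too long, which counts as a hit. But the guess that C1-C4 would stretch the furthest does not hold: O3-C1 stretches further.

Distances are settled. My next question is how far each bond has come, and I fix my terms for it. Bond orders are Wiberg bond orders in the IAO basis and charges are IAO charges. At the saddle point I read an O3-C1 bond order of 0.23 at the transition state and a C1-C4 bond order of 0.45. Inside the chain that remains stand an O3-C7 bond order of 1.54, a C4-C2 bond order of 1.44 and an O10-C4 bond order of 1.89. The same structure has a C2-C7 bond order of 1.17, and the departing fragment has a C1-O8 bond order of 2.40. O3-C1 has covered 76% of the way to its product bond order. C1-C4 has covered 49% of the way to its product bond order. The two breaking bonds have made 62% of their change in bond order on average. Set against each other, the two breaking bonds give a synchronicity of 0.78 at the transition state. The blind forecast that the transition state would be central does not hold: this is a late transition state. Along the path the bonds change in one stage.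

I check the charges next, atom by atom. The ring oxygen appears as O3 with a charge of -0.33 e at the reactant end of the path and then as O3 with a charge of -0.44 e at the transition state. The departing carbon appears as C1 with a charge of 0.47 e at the reactant end of the path and then as C1 with a charge of 0.32 e at the transition state. Its ring neighbour appears as C4 with a charge of 0.29 e at the reactant end of the path and then as C4 with a charge of 0.40 e at the transition state.

One question remains: the height of the climb. Unless something else is named, an energy here is an electronic energy at B3LYP-D3(BJ)/def2-SVP in the gas phase, and a barrier is counted from the reactant at its lowest located minimum. I begin with the two ends of the step, which have a 9.8 kcal/mol reaction energy in electronic energy between the separate, relaxed molecules of the two sides at B3LYP-D3(BJ)/def2-SVP in the gas phase.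

I try the surrounding media one at a time. Going from the gas phase to a conductor-like polarizable continuum model of toluene at B3LYP-D3(BJ)/def2-SVP, in electronic energy, raises the barrier, counted from the reactant at its lowest located minimum, by 2.1 kcal/mol. Going from the gas phase to the SMD (solvation model based on density) continuum model of toluene at B3LYP-D3(BJ)/def2-SVP, in electronic energy, raises the barrier, counted from the reactant at its lowest located minimum, by 2.8 kcal/mol. Going from the gas phase to a conductor-like polarizable continuum model of acetonitrile at B3LYP-D3(BJ)/def2-SVP, in electronic energy, raises the barrier, counted from the reactant at its lowest located minimum, by 3.8 kcal/mol. Going from the gas phase to the SMD (solvation model based on density) continuum model of acetonitrile at B3LYP-D3(BJ)/def2-SVP, in electronic energy, raises the barrier, counted from the reactant at its lowest located minimum, by 4.6 kcal/mol.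

I change the method next. One single-point calculation yields a barrier of 17.0 kcal/mol in electronic energy above the reactant at its lowest located minimum at B3LYP/6-31G(d)//B3LYP-D3(BJ)/def2-SVP in the gas phase. A second yields a barrier of 21.0 kcal/mol in electronic energy above the reactant at its lowest located minimum at ωB97X-D/def2-TZVP//B3LYP-D3(BJ)/def2-SVP in the gas phase. A third yields a barrier of 22.6 kcal/mol in electronic energy above the reactant at its lowest located minimum at PBE0-D3(BJ)/def2-TZVP//B3LYP-D3(BJ)/def2-SVP in the gas phase.

I come back to my starting convention, and the figure I carry is a barrier of 18.6 kcal/mol in electronic energy above the reactant at its lowest located minimum at B3LYP-D3(BJ)/def2-SVP in the gas phase. The blind forecast of 28.0 kcal/mol for the barrier in electronic energy above the reactant at its lowest located minimum at B3LYP-D3(BJ)/def2-SVP in the gas phase came out 9.4 kcal/mol too high.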